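`CC(=O)[C:7]#[N+:8][O-:9].CCOC(=O)[C:4]#[CH:3]`

The bonds to be made, C7-C3 and O9-C4, are there to read in the reaction as drawn: `CC(=O)[C:7]#[N+:8][O-:9].CCOC(=O)[C:4]#[CH:3]>>CCOC(=O)[c:4]1[o:9][n:8][c:7](C(C)=O)[cH:3]1`. As drawn, from left to right, this step is a 1,3-dipolar cycloaddition of a nitrile oxide to an alkyne.

What are you looking at on the left? One molecule is `CC(=O)[C:7]#[N+:8][O-:9]`, a nitrile oxide carrying an acetyl group. Its reacting chain runs from C7 through N8 to O9. You see C7 triply bonded to N8, the formal positive charge on N8 and the formal negative charge on O9, and C7 also bears the carbonyl carbon of the acetyl group. The other molecule, `[CH:3]#[C:4]C(=O)OCC`, is ethyl propiolate, an alkyne with its triple bond between C3 and C4. C3 is the terminal carbon and bears a hydrogen; C4 bears the carbonyl carbon of the ethyl ester group.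

Which end meets which? As drawn, C7 takes C3, and O9 takes C4. And what has to be broken? As drawn, no bond breaks outright. The triple bond C7-N8 drops to a double bond, and the triple bond C3-C4 drops to a double bond. At the saddle point, the reacting atoms C3, C4, C7, N8 and O9 form a ring of five atoms.

What do you get on the right? You get `CCOC(=O)[c:4]1[cH:3][c:7](C(C)=O)[n:8][o:9]1`, an isoxazole: a new ring with five members, in which C7 bears the acetyl group, C4 the ester group and C3 its hydrogen.

The geometries come from B3LYP-D3(BJ)/def2-SVP; the barriers, electronic energies in the gas phase, count from the separated molecules. Between B3LYP-D3(BJ)/def2-SVP and ωB97M-V/def2-TZVP this step's barrier moves by +5.1 kcal/mol: from 3.9 kcal/mol to 9.0 kcal/mol. The class's own record, 107 steps computed alike: a median move of +4.4 kcal/mol, eight of ten from +3.4 kcal/mol to +6.1 kcal/mol: this step lies inside that span. Add the class's median to a barrier at B3LYP-D3(BJ)/def2-SVP: in eight of ten or more of these steps the sum lay within 1.7 kcal/mol of the barrier at ωB97M-V/def2-TZVP; on a next step of the class allow for as much. Tried on this step: 8.3 kcal/mol expected, 9.0 kcal/mol found at ωB97M-V/def2-TZVP: off by 0.7 kcal/mol, inside the allowance.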